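Start with the drawing. In `[CH2:9]=[CH:5][C+]([CH:4]=[CH2:6])OC(C)=O` the central cationic carbon carries the oxygen of the ester group and two vinyl groups, one made of C5 and C9, the other of C4 and C6. C6 and C9 are plain methylene ends with no substituent on them. The step joins those two ends: C9-C6 forms, while C9-C5 drops to a single bond and C4-C6 drops to a single bond. The product `CC(=O)OC1=[CH:4][CH2:6][CH2:9][CH+:5]1` has a five-membered ring. The ester oxygen stays on the old central carbon, now double-bonded to C4, and the positive charge is drawn on C5.

The forecaster reasoned that the ester oxygen would stabilise the open cation through its lone pair. It thought this help would weaken in the closed cation. The forecaster argued that one pi bond would be traded for a stronger sigma bond. The closure should therefore run downhill, though less strongly than for a cation without the oxygen. The forecaster pictured the main cost of the climb as twisting the vinyl groups and partly disengaging the oxygen. It expected little charge reorganisation, since the two ends would already carry positive charge. The forecaster reasoned that the acyl group would weaken the oxygen's donation and keep that cost down.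

The level is ωB97M-V/def2-TZVP//B3LYP-D3(BJ)/def2-SVP in the gas phase and the energies are given in electronic energy, unless something else is named; a barrier is counted from the reactant at its lowest located minimum. For the ring closure, the calculation arrives at a barrier in electronic energy above the reactant at its lowest located minimum at ωB97M-V/def2-TZVP//B3LYP-D3(BJ)/def2-SVP in the gas phase that comes to 12.2 kcal/mol. The blind forecast of 11.0 kcal/mol for the barrier in electronic energy above the reactant at its lowest located minimum at ωB97M-V/def2-TZVP//B3LYP-D3(BJ)/def2-SVP in the gas phase came out 1.2 kcal/mol too low, which counts as a hit. The energy of the whole closure comes out as a reaction energy in electronic energy between the separate, relaxed molecules of the two sides at ωB97M-V/def2-TZVP//B3LYP-D3(BJ)/def2-SVP in the gas phase that comes to -12.8 kcal/mol. On that quantity, the blind forecast of -14.0 kcal/mol for the reaction energy in electronic energy between the separate, relaxed molecules of the two sides at ωB97M-V/def2-TZVP//B3LYP-D3(BJ)/def2-SVP in the gas phase came out 1.2 kcal/mol too low, which counts as a hit.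

Taking another zero for the same saddle point yields a barrier in electronic energy above the minimum at the reactant end of the path at ωB97M-V/def2-TZVP//B3LYP-D3(BJ)/def2-SVP in the gas phase that comes to 12.3 kcal/mol.

Next comes the method itself. On the geometries optimised at B3LYP-D3(BJ)/def2-SVP, the saddle point's and those of the minima on both sides, the barrier in electronic energy above the reactant at its lowest located minimum in the gas phase comes to 14.0 kcal/mol at B3LYP-D3(BJ)/def2-SVP, 14.0 kcal/mol at B3LYP/6-31G(d), 13.5 kcal/mol at B3LYP-D3(BJ)/def2-TZVP, 9.8 kcal/mol at PBE0-D3(BJ)/def2-TZVP and 12.2 kcal/mol at ωB97M-V/def2-TZVP. Each change can also be read one at a time. Going from B3LYP-D3(BJ)/def2-SVP to B3LYP/6-31G(d)//B3LYP-D3(BJ)/def2-SVP, in electronic energy in the gas phase, moves the barrier, counted from the reactant at its lowest located minimum, by 0.0 kcal/mol, which counts as about the same. Going from B3LYP-D3(BJ)/def2-SVP to B3LYP-D3(BJ)/def2-TZVP//B3LYP-D3(BJ)/def2-SVP, in electronic energy in the gas phase, moves the barrier, counted from the reactant at its lowest located minimum, by 0.5 kcal/mol, which counts as about the same. Going from B3LYP-D3(BJ)/def2-SVP to PBE0-D3(BJ)/def2-TZVP//B3LYP-D3(BJ)/def2-SVP, in electronic energy in the gas phase, lowers the barrier, counted from the reactant at its lowest located minimum, by 4.2 kcal/mol.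

Two solvents come last, each treated with two models. Going from the gas phase to a conductor-like polarizable continuum model of acetonitrile at B3LYP-D3(BJ)/def2-SVP, in electronic energy, lowers the barrier, counted from the reactant at its lowest located minimum, by 2.4 kcal/mol, and going from the gas phase to the SMD (solvation model based on density) continuum model of acetonitrile at B3LYP-D3(BJ)/def2-SVP, in electronic energy, lowers the barrier, counted from the reactant at its lowest located minimum, by 3.6 kcal/mol. Going from the gas phase to a conductor-like polarizable continuum model of toluene at B3LYP-D3(BJ)/def2-SVP, in electronic energy, lowers the barrier, counted from the reactant at its lowest located minimum, by 1.3 kcal/mol, and going from the gas phase to the SMD (solvation model based on density) continuum model of toluene at B3LYP-D3(BJ)/def2-SVP, in electronic energy, lowers the barrier, counted from the reactant at its lowest located minimum, by 2.3 kcal/mol.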